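`N#Cc1ccc([N:3]=[N+:4]=[N-:5])cc1.C[C:6]1=[CH:9]C1`

N3-C9, N5-C6, C9-C6 and N3-N4 are the bonds to settle in `N#Cc1ccc([N:3]=[N+:4]=[N-:5])cc1.C[C:6]1=[CH:9]C1>>C[C@@:6]12C[C@@H:9]1[N:3](c1ccc(C#N)cc1)[N:4]=[N:5]2`. The step drawn here, read from left to right, is a 1,3-dipolar cycloaddition of an azide to an alkene.

What stands on the left? One molecule is an aryl azide: a benzene ring with a cyano group on one carbon and the chain N3, N4, N5 on the ring carbon opposite it. N3 is the nitrogen bonded to the benzene ring, N4 bears a formal positive charge, and N5, at the end of the chain, bears a formal negative charge. The other molecule is a cyclopropene: a three-membered ring made of C6, C9 and one methylene carbon, with a double bond between C6 and C9.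

What stands on the right? One neutral molecule with two rings that meet at C9-C6. The five-membered ring contains N3, N4, N5, C6 and C9, and the three-membered ring contains C6, C9 and the methylene carbon.

Which bonds are new, and which are gone? N3-C9 forms and N5-C6 forms, and both join the two molecules. As drawn, no bond is lost outright. C9-C6 drops to a single bond, and N3-N4 drops to a single bond.

What sits at the reacting atoms? C6 carries the methyl group and C9 carries a hydrogen. N3 carries the benzene ring with its cyano group. N5 has no substituent. In the product, C6 and C9 are both stereocentres, each drawn with its configuration.

Each reaction energy is taken between the separate, relaxed molecules of the two sides; electronic energies in the gas phase are used throughout; both levels are run on one set of geometries, from B3LYP-D3(BJ)/def2-SVP. The reaction energy of this step is -53.5 kcal/mol at B3LYP-D3(BJ)/def2-SVP, -47.4 kcal/mol at B3LYP-D3(BJ)/def2-TZVP; the shift is +6.1 kcal/mol. Among the 636 steps counted for this class, shifts run from +6.1 kcal/mol to +8.1 kcal/mol in eight cases of ten, with a median of +6.8 kcal/mol; this step is among those counted and lies at the lower end of that span. With a further step of this class in hand, add 6.8 kcal/mol to the value at B3LYP-D3(BJ)/def2-SVP, and the result estimates that step's reaction energy at B3LYP-D3(BJ)/def2-TZVP, give or take 1.3 kcal/mol, as far as that span reaches from the median; such a margin covers the move from one level to the other and says nothing of the error left at the second. This step by the rule: -53.5 kcal/mol plus 6.8 kcal/mol comes to -46.7 kcal/mol, against -47.4 kcal/mol at B3LYP-D3(BJ)/def2-TZVP, a gap of 0.7 kcal/mol, inside the margin.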